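Look at the two partners as drawn, and at what sits on the reacting atoms: `C/[CH:9]=[CH:4]/[CH:1]=[CH2:7].CN(C)C(=O)[C:2]#[CH:5]>>CN(C)C(=O)[C:2]1=[CH:5][C@@H:9](C)[CH:4]=[CH:1][CH2:7]1`. You see that C9 carries a methyl group, while C7 is a bare methylene end. On the alkyne, C2 carries the dimethylamide group and C5 carries only a hydrogen. Which bonds must change? Two bonds form: C7-C2 forms, and C9-C5 forms. C1-C4 rises to a double bond. C7-C1 drops to a single bond, and C4-C9 drops to a single bond. C2-C5 is a triple bond on the left and a double bond on the right. The product holds a ring of six atoms.

As drawn, from left to right, this step is a Diels-Alder reaction with an alkyne as the dienophile. Turning an acyl group about its bond to the alkyne carbon can give more than one saddle point, and only one of them is given here, so its barrier is not shown to be the lowest; a check of eight reactions of amide, aldehyde, trifluoromethyl ketone and diester alkynes (b3lyp-d3bj with def2-svp, up to five starts each) found two to four, the two lowest about the same in height on six, close on two.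

What should you look for before any calculation? The forecaster reasoned that the methyl group would make the diene a better donor. It judged the amide a weaker acceptor than an ester or a ketone, because the nitrogen lone pair would compete with the alkyne for the carbonyl. The forecaster expected a cost for bending the linear triple bond. It also expected a cost for bringing the diene into its s-cis form. And the overall energy change? The forecaster reasoned that two pi bonds would become two sigma bonds. It expected the alkyne pi bond to end up in a strong ring alkene, and it thought that the new alkene would stay conjugated with the amide.

One convention comes first: energies are given in electronic energy at ωB97M-V/def2-TZVP//B3LYP-D3(BJ)/def2-SVP in the gas phase and a barrier is counted from the separated molecules, unless something else is named.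

So how high is the step? The calculation gives an 18.8 kcal/mol barrier at ωB97M-V/def2-TZVP//B3LYP-D3(BJ)/def2-SVP in the gas phase, in electronic energy, above the separated molecules. The blind forecast of 24.0 kcal/mol for the barrier in electronic energy above the separated molecules at ωB97M-V/def2-TZVP//B3LYP-D3(BJ)/def2-SVP in the gas phase lies 5.2 kcal/mol over the calculated value.

That is one number for one saddle point, and you can quote others. Zero-point energy comes next, with a 19.9 kcal/mol barrier at ωB97M-V/def2-TZVP//B3LYP-D3(BJ)/def2-SVP in the gas phase, in electronic energy with zero-point energy, above the separated molecules. The enthalpy of activation is the difference in enthalpy between the transition state and the starting point, with zero-point and thermal energy included in both. For this step you have a 19.3 kcal/mol barrier at ωB97M-V/def2-TZVP//B3LYP-D3(BJ)/def2-SVP in the gas phase, in enthalpy, above the separated molecules. Now go on to free energy, where the calculation has a 32.5 kcal/mol barrier at ωB97M-V/def2-TZVP//B3LYP-D3(BJ)/def2-SVP in the gas phase, in free energy (harmonic, 1 atm), above the separated molecules. Treat the low modes differently and you have a 33.4 kcal/mol barrier at ωB97M-V/def2-TZVP//B3LYP-D3(BJ)/def2-SVP in the gas phase, in free energy (low modes after Grimme, 1 atm), above the separated molecules. What does the standard state do? The harmonic treatment then gives a 30.6 kcal/mol barrier at ωB97M-V/def2-TZVP//B3LYP-D3(BJ)/def2-SVP in the gas phase, in free energy (harmonic, 1 M), above the separated molecules. With the low modes after Grimme, the same change of standard state gives a 31.5 kcal/mol barrier at ωB97M-V/def2-TZVP//B3LYP-D3(BJ)/def2-SVP in the gas phase, in free energy (low modes after Grimme, 1 M), above the separated molecules.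

From where do you count? Up to here the zero was the pair of separated molecules. The two partners also form a complex, and that minimum at the reactant end of the path is a zero of its own. From it you get a 21.9 kcal/mol barrier at ωB97M-V/def2-TZVP//B3LYP-D3(BJ)/def2-SVP in the gas phase, in electronic energy, above the complex of the two partners. The same zero gives a 24.6 kcal/mol barrier at ωB97M-V/def2-TZVP//B3LYP-D3(BJ)/def2-SVP in the gas phase, in free energy (harmonic, 1 atm), above the complex of the two partners.

Where does the step lead? The two sides have a reaction energy of -63.0 kcal/mol at ωB97M-V/def2-TZVP//B3LYP-D3(BJ)/def2-SVP in the gas phase, in electronic energy, between the separate, relaxed molecules of the two sides. The blind forecast of -52.0 kcal/mol for the reaction energy in electronic energy between the separate, relaxed molecules of the two sides at ωB97M-V/def2-TZVP//B3LYP-D3(BJ)/def2-SVP in the gas phase lies 11.0 kcal/mol over the calculated value. The path has a reaction energy of -59.9 kcal/mol at ωB97M-V/def2-TZVP//B3LYP-D3(BJ)/def2-SVP in the gas phase, in electronic energy, between the minima at the two ends of the path. The geometry method has a reaction energy of -59.4 kcal/mol at B3LYP-D3(BJ)/def2-SVP in the gas phase, in electronic energy, between the minima at the two ends of the path.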